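We begin at the board with `c1c(cc2c(/C(=[CH:3]/[c:7]3n4cc(C)sc4[n:5][c:4]3-[c:2]3[n:8]4[cH:1]csc4n[c:6]3C)C(N2)=O)c1)Cl`, case A, and put our marker on the methyl group of the sulfur ring at one end. From there we cross the fused pair of five-membered rings to C4, where C4-C2 carries a second fused pair of five-membered rings, and the chlorinated lactam sits out on the far side of the alkene. Around C4-C2 of case A, C6 bears a methyl group, N8 belongs to a fused ring, C7 bears an alkene or imine carbon and N5 is bare. The origin of energies and geometries is a neural network potential, OrbMol v2. Our next drawing is `c1c[c:11]2[c:12](-[n:13]3[n:15]c(c[c:9]3[CH3:14])C)[n:10]ccc2cc1Nc1c2c(cccn2)[nH]n1`, case B. We enter at the pyridine ring of its fused end, leave the pyrazole half through an amine link, walk across the isoquinoline to C12, and step along N13-C12 into a five-membered ring holding two nitrogens. Of the four atoms beside the axis of case B, N15 is bare, C9 bears a methyl group, N10 is bare and C11 belongs to a fused ring. Last comes `N(CCC)(c1cc(C)[n:17][c:20]2n1n[c:16]([c:21]2-[c:19]1[c:18](C)ccc[n:22]1)C)CCC`, case C. Two propyl chains hang on an amine nitrogen; we go from that nitrogen into the six-membered ring, through the ring fusion into the five-membered ring, and arrive at C21, where C21-C19 leads out to a pyridine ring. Around C21-C19 of case C, C20 belongs to a fused ring, C16 bears a methyl group, C18 bears a methyl group and N22 is bare. In each the step is a rotation around the bond between two aromatic rings, through the flat form. How do the three barriers rank?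

We take case A through first, with both fused pairs drawn in full. At the saddle point C7 of case A faces N8 and N5 faces C6. At the transition state the angle between the two ring planes of case A comes to 17°; it is about 40° in the form it leaves and about 55° in the form it reaches. H3 sits on the alkene carbon bonded to C7, and H1 on the carbon of the sulfur ring bonded to N8. On the edge where C7 of case A faces N8, the closest contact at the transition state is H3···H1 at 1.81 Å. Numbers mean gas-phase electronic energy, counted from the starting minimum. The calculation yields a barrier of 8.8 kcal/mol for case A. Each barrier comes from one starting conformer only. The end of case A lies 2.1 kcal/mol above the start.

Now we turn the pyrazole ring against its isoquinoline. Going through the plane brings C9 of case B past N10 and N15 past C11. The twist of one ring against the other of case B is about 45° in the form it leaves, 0° in the transition state and about 45° in the form it reaches. H14 is one hydrogen of the methyl group on C9. Where C9 of case B passes N10, H14···N10 closes to 2.58 Å in the transition state. We write down a 2.9 kcal/mol barrier for case B beside the drawing. End minus start of case B comes to 0.1 kcal/mol, and the two count as level.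

Then the pyridine ring turns against its fused partner. In the flat form of case C C20 lines up with N22, and C16 with C18. In the form it leaves the twist about C21-C19 of case C is about 75°, at the saddle point 0°, in the form it reaches about 60°. N17 lies in the six-membered ring, bonded to C20, and N22 lies in the pyridine ring, bonded to C19. At the saddle point, where C20 of case C meets N22, N17···N22 is down to 2.70 Å. The board now carries a saddle point 13.9 kcal/mol above the start for case C. End minus start of case C comes to 0.1 kcal/mol, and the two count as level.

We set the three values side by side. The barriers rise in the order case B, case A, case C. Each drawing carries its own ring pair and its own neighbours at the moving part. These are different molecules, so a gap in barrier need not come from the axis alone. Every energy on the board comes from that same source. The potential was built to copy ωB97M-V with def2-TZVPD. We cap the marker and look back at the three drawings. Each molecule has a single located saddle point here, and others may exist.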